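Which bonds have to be made and broken in `C/[CH:6]=[CH:4]/[CH:11]=[CH:2]\[CH:9]=[CH:10]/[CH:3]=[CH2:1]>>C[C@H:6]1[CH2:1]\[CH:3]=[CH:10]/[CH:9]=[CH:2]\[CH:11]=[CH:4]/1`? C1-C6 forms, and it joins the two ends of the chain. C1 is the methylene end, and C6 bears the methyl group. No bond breaks outright in the drawing. The other changes run along the chain between these two atoms. C1-C3, C10-C9, C2-C11 and C4-C6 each drop to a single bond. C3-C10, C9-C2 and C11-C4 each rise to a double bond. The product ring holds eight carbon atoms, with the methyl group as its one substituent.

How close are the two chain ends at the saddle point? The calculation has C1-C6 measuring 2.32 Å at the transition state and C1-C6 measuring 1.54 Å at the product end of the path.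

How far has each bond changed at that point? Here the bond orders are of Wiberg's kind, in the IAO basis and the charges are IAO charges, at B3LYP-D3(BJ)/def2-SVP. The new bond shows a C1-C6 bond order of 0.30 at the transition state, and C1-C6 has made 27% of its change in bond order. The transition state is early.

What does the chain between the two ends look like at this saddle point? At the ends of the chain, the bonds drawn double in the reactant carry a C1-C3 bond order of 1.54 at the transition state and a C4-C6 bond order of 1.49. Inside them, the bonds drawn double carry a C10-C9 bond order of 1.49 and a C2-C11 bond order of 1.48. The bonds drawn single in the reactant carry a C3-C10 bond order of 1.34, a C9-C2 bond order of 1.35 and a C11-C4 bond order of 1.36.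

Does charge build up on the two atoms that are joining? C1 carries a charge of -0.26 e on C1 at the reactant end of the path and a charge of -0.25 e on C1 at the transition state. C6 carries a charge of -0.08 e on C6 at the reactant end of the path and a charge of -0.08 e on C6 at the transition state.

The step drawn here, read from left to right, is an 8 pi electrocyclic ring closure of an octatetraene. The barrier is counted from the lowest conformer of the tetraene; the reactant end of the computed path is a coiled form of the chain that lies above that conformer, so a height counted from that end is smaller and is not the barrier of the reaction.

How high is the climb to the saddle point? In this text, unless something else is named, an energy here is an electronic energy at ωB97M-V/def2-TZVP on geometries from B3LYP-D3(BJ)/def2-SVP in the gas phase and a barrier is counted from the reactant at its lowest located minimum. The climb comes out as a barrier of 16.8 kcal/mol in electronic energy above the reactant at its lowest located minimum at ωB97M-V/def2-TZVP//B3LYP-D3(BJ)/def2-SVP in the gas phase.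

Where does the step end? The open chain and the ring are separated by a reaction energy of -12.3 kcal/mol in electronic energy between the reactant and the product, each at its lowest located minimum at ωB97M-V/def2-TZVP//B3LYP-D3(BJ)/def2-SVP in the gas phase.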